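I start from the drawing: `CC(=O)[CH:5]=[N+:8]=[N-:2].CC[N:1]=[C:9](C)C>>CC[N:1]1[N:2]=[N:8][C@H:5](C(C)=O)[C:9]1(C)C`. C5 carries one hydrogen and a carbonyl group with its methyl, and N8 and N2 run on from C5 as the diazo end. C9 carries two methyl groups. N1 carries an ethyl group and is double-bonded to C9. Now the bonds. C5 must meet C9 and N2 must meet N1, so two bonds form, C5-C9 and N2-N1. C5-N8 drops to a single bond. C9-N1 drops to a single bond. The product is a five-membered ring holding N1, N2, N8, C5 and C9, and C5 keeps its carbonyl group.

As drawn, from left to right, this step is a 1,3-dipolar cycloaddition of a diazo compound to an imine.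

I take the saddle point and the minima on both sides as optimised at B3LYP-D3(BJ)/def2-SVP. At the saddle point the reacting atoms form a ring of five atoms, and the non-reacting carbonyl group on C5 is s-trans. Every other level here is a single point on those geometries. That leaves me two questions. How high is the barrier at each level? How far does each level stand from the geometry's own?

The setting, unless another is named: electronic energy, B3LYP-D3(BJ)/def2-SVP, the gas phase, with a barrier measured from the separated molecules.

I begin at the geometry's own level, where the calculation has a barrier that comes to 21.4 kcal/mol above the separated molecules, in electronic energy at B3LYP-D3(BJ)/def2-SVP in the gas phase. For the two sides of the step I write down a -19.2 kcal/mol reaction energy between the separate, relaxed molecules of the two sides, in electronic energy at B3LYP-D3(BJ)/def2-SVP in the gas phase.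

Next I take the level that carries no dispersion term. There I find a barrier that comes to 31.6 kcal/mol above the separated molecules, in electronic energy at B3LYP/def2-SVP//B3LYP-D3(BJ)/def2-SVP in the gas phase. Beside it stands a -10.0 kcal/mol reaction energy between the separate, relaxed molecules of the two sides, in electronic energy at B3LYP/def2-SVP//B3LYP-D3(BJ)/def2-SVP in the gas phase. At B3LYP-D3(BJ)/def2-SVP, in electronic energy, the D3(BJ) dispersion term lowers the barrier, counted from the separated molecules, by 10.2 kcal/mol.

Now I turn to a different functional on the same basis set. This level brings a barrier that comes to 20.6 kcal/mol above the separated molecules, in electronic energy at PBE0-D3(BJ)/def2-SVP//B3LYP-D3(BJ)/def2-SVP in the gas phase. For the two sides I note a -27.7 kcal/mol reaction energy between the separate, relaxed molecules of the two sides, in electronic energy at PBE0-D3(BJ)/def2-SVP//B3LYP-D3(BJ)/def2-SVP in the gas phase. In electronic energy in the gas phase, the change from B3LYP-D3(BJ)/def2-SVP to PBE0-D3(BJ)/def2-SVP//B3LYP-D3(BJ)/def2-SVP moves the barrier, counted from the separated molecules, by 0.8 kcal/mol: the two values count as about the same.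

The next two levels share one functional and differ in basis set. I take M06-2X/6-31G(d) first. It puts the step at a barrier that comes to 22.6 kcal/mol above the separated molecules, in electronic energy at M06-2X/6-31G(d)//B3LYP-D3(BJ)/def2-SVP in the gas phase. Beside that I note a -24.3 kcal/mol reaction energy between the separate, relaxed molecules of the two sides, in electronic energy at M06-2X/6-31G(d)//B3LYP-D3(BJ)/def2-SVP in the gas phase. In electronic energy in the gas phase, the change from B3LYP-D3(BJ)/def2-SVP to M06-2X/6-31G(d)//B3LYP-D3(BJ)/def2-SVP raises the barrier, counted from the separated molecules, by 1.2 kcal/mol.

The second basis set of this pair brings a barrier that comes to 24.4 kcal/mol above the separated molecules, in electronic energy at M06-2X/6-311+G(d,p)//B3LYP-D3(BJ)/def2-SVP in the gas phase. With it comes a -20.6 kcal/mol reaction energy between the separate, relaxed molecules of the two sides, in electronic energy at M06-2X/6-311+G(d,p)//B3LYP-D3(BJ)/def2-SVP in the gas phase. In electronic energy in the gas phase, the change from B3LYP-D3(BJ)/def2-SVP to M06-2X/6-311+G(d,p)//B3LYP-D3(BJ)/def2-SVP raises the barrier, counted from the separated molecules, by 3.0 kcal/mol.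

One level remains, with a functional and a basis set of its own. Here I find a barrier that comes to 25.3 kcal/mol above the separated molecules, in electronic energy at ωB97M-V/def2-TZVP//B3LYP-D3(BJ)/def2-SVP in the gas phase. I also write down a -21.4 kcal/mol reaction energy between the separate, relaxed molecules of the two sides, in electronic energy at ωB97M-V/def2-TZVP//B3LYP-D3(BJ)/def2-SVP in the gas phase. In electronic energy in the gas phase, the change from B3LYP-D3(BJ)/def2-SVP to ωB97M-V/def2-TZVP//B3LYP-D3(BJ)/def2-SVP raises the barrier, counted from the separated molecules, by 3.9 kcal/mol.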